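Start at the reactant end, with the step as drawn: `C/[CH:3]=[N+:4](/C)[O-:8].c1ccc(C[C:5]#[CH:2])nc1>>C[C@H:3]1[N:4](C)[O:8][CH:2]=[C:5]1Cc1ccccn1`. As drawn, from left to right, this step is a 1,3-dipolar cycloaddition of a nitrone to an alkyne.

Read the left side atom by atom. The nitrone carries a methyl group and a hydrogen on C3, and C3 is double-bonded to N4. N4 bears a second methyl group and the positive formal charge, and it is joined to O8, which bears the negative formal charge. The other molecule is a terminal alkyne. C2 is the end carbon with its hydrogen. C5 is the inner carbon, and it carries a methylene group that links it to a pyridine ring, at the ring carbon next to the ring nitrogen. The methylene group and the pyridine ring are drawn the same on both sides.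

Now the right side. Two bonds form: C3-C5 joins the nitrone carbon to the inner alkyne carbon, and O8-C2 joins the oxygen to the end carbon. C3-N4 drops to a single bond. C5-C2 is drawn as a triple bond on the left and as a double bond on the right. The product as drawn holds a five-membered ring with its nitrogen and oxygen side by side, and it shows no formal charges. C3 now has four different groups on it: methyl, hydrogen, N4 and C5, and the product is drawn with one defined configuration there.

Now to the calculation, where unless something else is named, an energy here is an electronic energy at B3LYP-D3(BJ)/def2-SVP in the gas phase and a barrier is counted from the complex of the two partners. Bond orders are Wiberg bond orders in the IAO basis and charges are IAO charges.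

Watch the gap between C3 and C5, and the gap between O8 and C2. The point at 2% of the stretch of the path in which the bonds change has an electronic energy at B3LYP-D3(BJ)/def2-SVP in the gas phase of 7.9 kcal/mol above the complex of the two partners, with 2.67 Å for C3-C5 (bond order 0.05), 2.45 Å for O8-C2 (0.07).

Where does the transition state lie? The transition state lies at 40% of the stretch of the path in which the bonds change.

How high is it? The climb comes out as a barrier of 18.0 kcal/mol at B3LYP-D3(BJ)/def2-SVP in the gas phase, in electronic energy, above the complex of the two partners. Beside that stands a barrier of 21.8 kcal/mol at ωB97M-V/def2-TZVP//B3LYP-D3(BJ)/def2-SVP in the gas phase, in electronic energy, above the complex of the two partners.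

And is that transition state early or late? Early or late is judged here by the bond orders: on average the two forming bonds have come 32% of their way at the transition state (early under 40%, late over 60%), which makes it early; the place on the way, in per cent of the stretch, is a second measure.

Along the path the bonds change in one stage.

Back to C3-C5 and O8-C2, now on the product side of the transition state. The point at 74% of the stretch of the path in which the bonds change has an electronic energy at B3LYP-D3(BJ)/def2-SVP in the gas phase of 2.6 kcal/mol below the complex of the two partners, with 1.77 Å for C3-C5 (bond order 0.80), 1.77 Å for O8-C2 (0.75). At 74% of that stretch the path is not yet at its end: the energy there lies 37.0 kcal/mol above the minimum at the product end of the path. For the whole step, the calculation gives a -39.6 kcal/mol reaction energy at B3LYP-D3(BJ)/def2-SVP in the gas phase, in electronic energy, between the minima at the two ends of the path.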